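Question: for the step `C[N-:4][N+:7]#[C:6]C(F)(F)F.C[C:1](C1CC1)=[CH2:9]>>C[N:4]1[N:7]=[C:6](C(F)(F)F)[C@@:1](C)(C2CC2)[CH2:9]1`, how high is the barrier at each level of theory, and what is its reaction energy?

Answer: two bonds have to be made, C6-C1 and N4-C9, and none has to be broken outright: C1-C9 drops to a single bond, and C6-N7, drawn triple on the left, is drawn double on the right. C6 carries the trifluoromethyl group and N4 a methyl group; C1 carries a methyl group and a cyclopropyl ring, and C9 is the methylene end of the alkene. The product is a five-membered ring of N4, N7, C6, C1 and C9, with C1 bonded to four carbons. The step drawn here, read from left to right, is a 1,3-dipolar cycloaddition of a nitrile imine to an alkene.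

The saddle point of this step, with the reacting atoms in a ring of five atoms, and the minima on both sides were optimised at B3LYP-D3(BJ)/def2-SVP. Every other level is a single point on those geometries. What does going from the geometry's own level to each of the others do to the barrier? What barrier does each level then give? And what reaction energy?

For the numbers that now come, unless the sentence names something else, read every energy as electronic energy at B3LYP-D3(BJ)/def2-SVP in the gas phase and every barrier as measured from the separated molecules.

The shifts come first, beginning with the two levels whose functional bears the same name as that of the geometry's own level. For the first of them, which differs in basis set and in the suffix of its name, in electronic energy in the gas phase, the change from B3LYP-D3(BJ)/def2-SVP to B3LYP/6-31G(d)//B3LYP-D3(BJ)/def2-SVP raises the barrier, counted from the separated molecules, by 8.0 kcal/mol. For the second, which keeps the suffix and has another basis set, in electronic energy in the gas phase, the change from B3LYP-D3(BJ)/def2-SVP to B3LYP-D3(BJ)/def2-TZVP//B3LYP-D3(BJ)/def2-SVP raises the barrier, counted from the separated molecules, by 4.9 kcal/mol. Three levels with other functional names remain, all on the basis set of the second level. Taking them in turn, in electronic energy in the gas phase, the change from B3LYP-D3(BJ)/def2-SVP to M06-2X/def2-TZVP//B3LYP-D3(BJ)/def2-SVP raises the barrier, counted from the separated molecules, by 7.8 kcal/mol. Then, in electronic energy in the gas phase, the change from B3LYP-D3(BJ)/def2-SVP to PBE0-D3(BJ)/def2-TZVP//B3LYP-D3(BJ)/def2-SVP raises the barrier, counted from the separated molecules, by 4.5 kcal/mol. For the last of the three, in electronic energy in the gas phase, the change from B3LYP-D3(BJ)/def2-SVP to ωB97M-V/def2-TZVP//B3LYP-D3(BJ)/def2-SVP raises the barrier, counted from the separated molecules, by 5.9 kcal/mol.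

Beginning from the geometry's own level and taking the others in that same order, the barrier in electronic energy above the separated molecules in the gas phase, always with the saddle point and the minima on both sides as optimised at B3LYP-D3(BJ)/def2-SVP, comes to 2.3 kcal/mol at B3LYP-D3(BJ)/def2-SVP, 10.3 kcal/mol at B3LYP/6-31G(d), 7.2 kcal/mol at B3LYP-D3(BJ)/def2-TZVP, 10.1 kcal/mol at M06-2X/def2-TZVP, 6.8 kcal/mol at PBE0-D3(BJ)/def2-TZVP and 8.2 kcal/mol at ωB97M-V/def2-TZVP.

The reaction energies are a question of their own, and they are taken in the same order of levels. The geometry's own level assigns the step a -68.9 kcal/mol reaction energy at B3LYP-D3(BJ)/def2-SVP in the gas phase, in electronic energy, between the separate, relaxed molecules of the two sides. The level of the first shift assigns it a -59.3 kcal/mol reaction energy at B3LYP/6-31G(d)//B3LYP-D3(BJ)/def2-SVP in the gas phase, in electronic energy, between the separate, relaxed molecules of the two sides. The level of the second shift assigns it a -59.3 kcal/mol reaction energy at B3LYP-D3(BJ)/def2-TZVP//B3LYP-D3(BJ)/def2-SVP in the gas phase, in electronic energy, between the separate, relaxed molecules of the two sides. The remaining three levels come in turn, beginning with a -68.9 kcal/mol reaction energy at M06-2X/def2-TZVP//B3LYP-D3(BJ)/def2-SVP in the gas phase, in electronic energy, between the separate, relaxed molecules of the two sides. Next stands a -69.8 kcal/mol reaction energy at PBE0-D3(BJ)/def2-TZVP//B3LYP-D3(BJ)/def2-SVP in the gas phase, in electronic energy, between the separate, relaxed molecules of the two sides. The list closes with a -72.5 kcal/mol reaction energy at ωB97M-V/def2-TZVP//B3LYP-D3(BJ)/def2-SVP in the gas phase, in electronic energy, between the separate, relaxed molecules of the two sides.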